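Look at the groups that sit on the reacting atoms in this drawing: `CO/[C:9](=[N:3]\C)[N-:2][N+:8]#[C:4]c1ccc(Br)cc1>>CO[c:9]1[n:3](C)[c:4](-c2ccc(Br)cc2)[n:8][n:2]1`. As drawn, from left to right, this step is a ring closure of an N-imidoyl nitrile imine to a 4H-1,2,4-triazole. What do you find at C4? It carries a para-bromophenyl group and is joined by a triple bond to N8, which bears the formal positive charge. Beside N8 stands N2, with the formal negative charge, and N2 is joined by a single bond to C9. And C9? It bears a methoxy group and a double bond to N3, and N3 carries a methyl group. So you have an open chain of five atoms, C4, N8, N2, C9 and N3, with the two charged nitrogens side by side inside it. Which bond forms as drawn? It is C4-N3, and it joins the two ends of that chain. What changes elsewhere, if you write the product with localised bonds? C9-N3 drops to a single bond, N2-C9 rises to a double bond, and the triple bond C4-N8 becomes a double bond. The product, `CO[c:9]1[n:2][n:8][c:4](-c2ccc(Br)cc2)[n:3]1C`, is a neutral five-membered ring with both formal charges gone, and its new bond makes N3, with its methyl group, the ring nitrogen between C4 and C9. Counted from the reactant at its lowest located minimum: electronic energies, gas phase, geometries from B3LYP-D3(BJ)/def2-SVP throughout. The barrier of this step: 7.1 kcal/mol at B3LYP/def2-SVP; 5.6 kcal/mol at B3LYP-D3(BJ)/def2-SVP; the move, -1.5 kcal/mol. The moves of 65 steps computed alike in its class have the median -1.5 kcal/mol; between -1.7 kcal/mol and -1.1 kcal/mol fall eight of ten moves: this step lies inside that span. The barrier at B3LYP-D3(BJ)/def2-SVP of a next step computed alike is estimated by its barrier at B3LYP/def2-SVP with the class's median added, give or take 0.4 kcal/mol: it held in eight of ten or more of these steps. Before anything is added, this step's two barriers stand 1.5 kcal/mol apart; the class's median added gives a sum of 5.6 kcal/mol, 0.0 kcal/mol away: within the allowance. This step is one of the 65 steps counted.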